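Start with what sits on the reacting atoms. In `Fc1ccc([C:2]#[N+:7][O-:1])cc1` the carbon C2 carries the fluorophenyl ring and is joined through N7 to the terminal oxygen O1, which is drawn with a negative charge. In `C[C:6]1=[CH:4]C1` the double bond C4-C6 lies inside a three-membered ring; C6 bears the methyl group and C4 only a hydrogen. The product `C[C@@:6]12C[C@@H:4]1[C:2](c1ccc(F)cc1)=[N:7][O:1]2` keeps the three-membered ring. In it C2-C4 is a new bond, O1-C6 is a new bond, C2-N7 drops to a double bond, and C4-C6 drops to a single bond.

From the structures alone, the forecaster reasoned that the double bond in the small ring should be high in energy. It reasoned that the climb should therefore be easier than for an ordinary alkene. The forecaster thought that the conjugated aryl ring would steady the dipole somewhat, which should cost something on the barrier and on the energy released. For the reaction energy the forecaster argued that turning a pi bond and a dipole into two sigma bonds should pay well. It expected an extra gain as the cyclopropene becomes a cyclopropane, and it thought that the new ring fusion and the lost conjugation would take some of it back.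

Now for how high the climb is. A word on convention comes ahead of any figure: barriers are counted from the separated molecules; unless something else is named they are given in electronic energy, in the gas phase, at ωB97M-V/def2-TZVP//B3LYP-D3(BJ)/def2-SVP. For this addition the calculation finds a 9.7 kcal/mol barrier in electronic energy above the separated molecules at ωB97M-V/def2-TZVP//B3LYP-D3(BJ)/def2-SVP in the gas phase. On the height of the climb, the blind forecast of 8.0 kcal/mol for the barrier in electronic energy above the separated molecules at ωB97M-V/def2-TZVP//B3LYP-D3(BJ)/def2-SVP in the gas phase lies 1.7 kcal/mol under the calculated value and counts as a hit. The whole step comes out with a reaction energy of -75.7 kcal/mol in electronic energy between the separate, relaxed molecules of the two sides at ωB97M-V/def2-TZVP//B3LYP-D3(BJ)/def2-SVP in the gas phase. The blind forecast of -62.0 kcal/mol for the reaction energy in electronic energy between the separate, relaxed molecules of the two sides at ωB97M-V/def2-TZVP//B3LYP-D3(BJ)/def2-SVP in the gas phase lies 13.7 kcal/mol over the calculated value.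

The same saddle point can be quoted from another starting point. The two molecules can sit side by side as a complex, and from there the computed figure is a 14.5 kcal/mol barrier in electronic energy above the complex of the two partners at ωB97M-V/def2-TZVP//B3LYP-D3(BJ)/def2-SVP in the gas phase. At the geometry's own level, counted from the complex of the two partners the barrier in electronic energy at B3LYP-D3(BJ)/def2-SVP in the gas phase is 6.4 kcal/mol higher than counted from the separated molecules. The depth of the complex is no sharp number here: in a double-zeta basis close partners borrow each other's basis functions, and that lowers both the complex and the transition state by a few kcal/mol against the separated molecules.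

Next comes the choice of method, with the structures left as they are: on the geometries optimised at B3LYP-D3(BJ)/def2-SVP, the saddle point's and those of the minima on both sides, the barrier in electronic energy above the separated molecules in the gas phase comes to 5.7 kcal/mol at B3LYP-D3(BJ)/def2-SVP, 8.1 kcal/mol at B3LYP-D3(BJ)/def2-TZVP, 6.2 kcal/mol at PBE0-D3(BJ)/def2-SVP, 11.8 kcal/mol at ωB97X-D/def2-TZVP and 9.7 kcal/mol at ωB97M-V/def2-TZVP. Against the geometry's own level, in electronic energy in the gas phase, the change from B3LYP-D3(BJ)/def2-SVP to B3LYP-D3(BJ)/def2-TZVP//B3LYP-D3(BJ)/def2-SVP raises the barrier, counted from the separated molecules, by 2.3 kcal/mol. With another functional, in electronic energy in the gas phase, the change from B3LYP-D3(BJ)/def2-SVP to ωB97X-D/def2-TZVP//B3LYP-D3(BJ)/def2-SVP raises the barrier, counted from the separated molecules, by 6.0 kcal/mol. A third comparison: in electronic energy in the gas phase, the change from B3LYP-D3(BJ)/def2-SVP to PBE0-D3(BJ)/def2-SVP//B3LYP-D3(BJ)/def2-SVP moves the barrier, counted from the separated molecules, by 0.5 kcal/mol, which counts as about the same.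

The surroundings remain. For the first medium, going from the gas phase to a conductor-like polarizable continuum model of toluene at B3LYP-D3(BJ)/def2-SVP, in electronic energy, moves the barrier, counted from the separated molecules, by 0.8 kcal/mol, which counts as about the same. For the other one, going from the gas phase to a conductor-like polarizable continuum model of acetonitrile at B3LYP-D3(BJ)/def2-SVP, in electronic energy, raises the barrier, counted from the separated molecules, by 1.5 kcal/mol.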